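`COc1ccc([C:2]#[N+:7][N-:4]C)cc1.CS[C:9]#[CH:3]`

Let us begin with what sits on the reacting atoms. C2 carries a phenyl ring with a methoxy group para to the point of attachment, and a triple bond in the drawing joins C2 to N7. N7 bears a formal positive charge and is joined to N4, which bears a formal negative charge and carries a methyl group. On the partner, a triple bond joins C3 and C9: C9 carries a methylthio group, and C3 carries a hydrogen. Here is the step as drawn: `COc1ccc([C:2]#[N+:7][N-:4]C)cc1.CS[C:9]#[CH:3]>>COc1ccc(-[c:2]2[n:7][n:4](C)[c:9](SC)[cH:3]2)cc1`. C2-C3 forms and N4-C9 forms, and the atoms C2, N7, N4, C9 and C3 end up in a ring of five atoms. On the product side, C2 still holds the methoxyphenyl group, N4 the methyl group, C9 the methylthio group and C3 its hydrogen, and the formal charges are gone.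

The step drawn here, read from left to right, is a 1,3-dipolar cycloaddition of a nitrile imine to an alkyne.

How high is the barrier of this step? And which number do we mean when we say "the barrier"? How far does it move with the kind of energy, and how far with the level of theory?

We need our convention on the board now: the level is ωB97M-V/def2-TZVP//B3LYP-D3(BJ)/def2-SVP in the gas phase and the energies are given in electronic energy, unless something else is named; a barrier is counted from the complex of the two partners. On that footing, the step has an 8.0 kcal/mol barrier in electronic energy above the complex of the two partners at ωB97M-V/def2-TZVP//B3LYP-D3(BJ)/def2-SVP in the gas phase.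

Now we walk along the kinds of energy, beginning from that bare electronic number. Through all of this the saddle point stays the same structure; what changes is the quantity we quote for it.

Next along the way comes an 8.0 kcal/mol barrier in electronic energy with zero-point energy above the complex of the two partners at ωB97M-V/def2-TZVP//B3LYP-D3(BJ)/def2-SVP in the gas phase.

The enthalpy of activation is the difference in enthalpy between the saddle point and its starting minimum, with the vibrational zero-point and thermal terms included. For our step, the calculation finds a 7.1 kcal/mol barrier in enthalpy above the complex of the two partners at ωB97M-V/def2-TZVP//B3LYP-D3(BJ)/def2-SVP in the gas phase.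

Free energy is the next kind on our list, and here we have an 11.2 kcal/mol barrier in free energy (harmonic, 1 atm) above the complex of the two partners at ωB97M-V/def2-TZVP//B3LYP-D3(BJ)/def2-SVP in the gas phase. The low modes can be handled differently, and that treatment gives a 9.6 kcal/mol barrier in free energy (low modes after Grimme, 1 atm) above the complex of the two partners at ωB97M-V/def2-TZVP//B3LYP-D3(BJ)/def2-SVP in the gas phase.

The standard state is the last switch on this line, and there we write down an 11.2 kcal/mol barrier in free energy (harmonic, 1 M) above the complex of the two partners at ωB97M-V/def2-TZVP//B3LYP-D3(BJ)/def2-SVP in the gas phase. With the low modes handled as before, the same switch gives a 9.6 kcal/mol barrier in free energy (low modes after Grimme, 1 M) above the complex of the two partners at ωB97M-V/def2-TZVP//B3LYP-D3(BJ)/def2-SVP in the gas phase.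

Now we hold the structures still and change the level of theory instead. Keeping the structures of the saddle point and of the minima on both sides as B3LYP-D3(BJ)/def2-SVP gave them, the barrier in electronic energy above the complex of the two partners in the gas phase is 5.7 kcal/mol at B3LYP-D3(BJ)/def2-SVP, 6.6 kcal/mol at B3LYP/6-31G(d), 6.5 kcal/mol at B3LYP-D3(BJ)/def2-TZVP, 4.9 kcal/mol at PBE0-D3(BJ)/def2-SVP and 8.0 kcal/mol at ωB97M-V/def2-TZVP.

Each of these can also be set against the level that produced the geometries. Taking them in turn, set against B3LYP-D3(BJ)/def2-SVP, B3LYP/6-31G(d)//B3LYP-D3(BJ)/def2-SVP moves the barrier, counted from the complex of the two partners, by 0.9 kcal/mol, which counts as about the same, both in electronic energy in the gas phase. Next, set against B3LYP-D3(BJ)/def2-SVP, B3LYP-D3(BJ)/def2-TZVP//B3LYP-D3(BJ)/def2-SVP moves the barrier, counted from the complex of the two partners, by 0.8 kcal/mol, which counts as about the same, both in electronic energy in the gas phase. And then, set against B3LYP-D3(BJ)/def2-SVP, PBE0-D3(BJ)/def2-SVP//B3LYP-D3(BJ)/def2-SVP moves the barrier, counted from the complex of the two partners, by 0.8 kcal/mol, which counts as about the same, both in electronic energy in the gas phase.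

Where does the step lead? It ends in `COc1ccc(-c2cc(SC)n(C)n2)cc1`. We find a reaction energy in electronic energy between the minima at the two ends of the path at B3LYP-D3(BJ)/def2-SVP in the gas phase that comes to -106.7 kcal/mol. We also find a reaction energy in electronic energy between the minima at the two ends of the path at ωB97M-V/def2-TZVP//B3LYP-D3(BJ)/def2-SVP in the gas phase that comes to -109.9 kcal/mol.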